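`C/[C:9](c1cccc(F)c1)=[S+:6]\[O-:8].FC(F)(F)[C:1]#[CH:2]`

Two bonds have to be made: C9-C1 forms and O8-C2 forms, in the same step. Two bonds already present change as drawn: C9-S6 drops to a single bond, and C1-C2 drops from a triple to a double bond. S6 and O8 stay joined on both sides of the arrow. The whole change is written `C/[C:9](c1cccc(F)c1)=[S+:6]\[O-:8].FC(F)(F)[C:1]#[CH:2]>>C[C@:9]1(c2cccc(F)c2)[S:6][O:8][CH:2]=[C:1]1C(F)(F)F`.

One reactant, `C/[C:9](c1cccc(F)c1)=[S+:6]\[O-:8]`, is a sulfine. C9 carries a methyl group and a phenyl ring with a fluorine at a meta position, and it is double-bonded to S6, which carries O8. As drawn, S6 bears a positive formal charge and O8 a negative one. Across the C9-S6 double bond, the fluorophenyl ring stands trans to O8 and the methyl group stands cis to it. The other reactant, `FC(F)(F)[C:1]#[CH:2]`, is a terminal alkyne: C1 carries the trifluoromethyl group and C2 carries the one hydrogen. The carbon end of the sulfine thus meets the substituted alkyne carbon, and the oxygen end meets the carbon that bears hydrogen.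

The product, `C[C@:9]1(c2cccc(F)c2)[S:6][O:8][CH:2]=[C:1]1C(F)(F)F`, contains a ring of five atoms, running C9, S6, O8, C2, C1 and back to C9, with sulfur and oxygen as neighbours. It carries no formal charge. C9 is a saturated ring carbon holding the methyl group and the fluorophenyl ring, with S6 and C1 as its two ring neighbours; these four different substituents make it a stereocentre, drawn as one enantiomer. The trifluoromethyl group stays on C1 at one end of the ring double bond, and the hydrogen stays on C2 at the other end, next to O8.

33 reactions that we have computed ourselves make up a card of this reaction's class: each, as drawn, a 1,3-dipolar cycloaddition of a sulfine (a thiocarbonyl oxide) to an alkyne, each with a path that joins its two ends; all of them are computed here along the path that bonds the substituted carbon of the alkyne to the carbon end of the dipole, and vary in the group trans to the oxygen on the thiocarbonyl S-oxide's methyl-bearing carbon and in the group on the triple bond; of this reaction the same holds, and the card was counted without it. The level is ωB97M-V/def2-TZVP//B3LYP-D3(BJ)/def2-SVP in the gas phase, the energies are electronic, and a barrier counts from the separated molecules. On the card the middle eight tenths of the barriers run from 17.0 kcal/mol to 23.7 kcal/mol, around a median of 19.5 kcal/mol: that median is the estimate for this reaction. How far such an estimate carries, the members show: left out in turn and given the median of the others, they are missed by 1.9 kcal/mol on the mean; for 64% of them the estimate lies within two kcal/mol. For this reaction the calculation gives a barrier of 17.5 kcal/mol. This barrier lies inside the span in which eight of ten of the card's barriers lie. The estimate is 2.0 kcal/mol too high; this miss is about as large as the card's mean error, 1.9 kcal/mol. At the saddle point, C9-C1 measures 2.32 Å to 2.54 Å in eight of ten of the card's reactions; the estimate, their median, is 2.41 Å, the calculated length 2.40 Å, 0.01 Å apart; O8-C2 measures 1.90 Å to 2.04 Å in eight of ten of the card's reactions; the estimate, their median, is 1.97 Å, the calculated length 1.99 Å, 0.02 Å apart. Which of the two forming bonds is the longer, the estimate has right: C9-C1. As judged by how far its bonds have changed, the saddle point is early.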